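Which ring of atoms holds the bond changes in this reaction, `C[C:3](/C(N)=C\O)=[O:4].[CH4:6]>>C[C:3](/C(N)=C\O)([OH:4])[CH3:6]`?

In this step, as in every member of its class, a carbon-carbon bond forms, a hydrogen-oxygen bond forms, a carbon-hydrogen bond breaks and a carbon-oxygen double bond becomes a single bond; the members are steps that start from two molecules, all from a public data set and recomputed here. The class takes in which changing bonds share an atom and leaves out all else in a structure; in size the members go up to 10 non-hydrogen atoms.

Which atoms make up that ring? At the saddle point the reacting atoms C3, O4, H6 and C6 form a ring of four atoms.

What does each molecule bring to it? One molecule, `C[C:3](=[O:4])/C(N)=C\O`, is a ketone with C3 as its carbonyl carbon. C3 is double-bonded to O4 and bears a methyl group and an alkene carbon. That alkene carbon carries an amino group, and its partner in the double bond carries a hydroxyl group and a hydrogen. O4 is bonded to C3 alone. The other molecule, `[CH4:6]`, is methane: C6 bears four hydrogens, and H6 is one of them. Neither molecule holds a ring or a formal charge.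

Which bonds change, and between which atoms? C6-H6 breaks, which leaves C6 with three hydrogens. C3-C6 forms as a new bond, O4-H6 forms as a new bond, and C3-O4 drops to a single bond.

What is new in the product? In `C[C:3]([CH3:6])([OH:4])/C(N)=C\O`, C3 bears two methyl groups, the hydroxyl oxygen O4 and the alkene carbon, and O4 bears the former H6.

In this class two molecules meet at the saddle point; its barriers here are measured from the separated molecules, at B3LYP-D3(BJ)/def2-SVP, on that level's own geometries and harmonic frequencies, each gas ideal at 1 atm, 298.15 K. The Gibbs free energy of activation is the electronic barrier plus the changes in zero-point energy and thermal enthalpy, plus the entropy term, which is minus the temperature times the change in entropy. This step's barrier goes from 89.3 kcal/mol in electronic energy to 96.5 kcal/mol in free energy: by +7.2 kcal/mol. Taken alone the entropy term amounts to +9.8 kcal/mol; joining two freely moving molecules into one unit at the saddle point trades translation and rotation for vibration. Among 86 steps of this class the correction runs from +7.4 kcal/mol to +10.7 kcal/mol in four cases of five, with +9.3 kcal/mol as its median; the step told here lies under that range. Adding 9.3 kcal/mol to the electronic barrier of each of these steps gave the one in free energy to within 1.9 kcal/mol in at least four cases in five: the margin to keep. On this step the rule predicts 98.6 kcal/mol, the calculation finds 96.5 kcal/mol, 2.1 kcal/mol away, outside the margin.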